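What does this step do to its carbon atoms, and what barrier does it have?

Start with the groups that sit on the reacting atoms in the step `N/[C:4](=[CH:3]\O)[CH2:6][CH:8]=O>>N[C:4]1([CH:8]=O)[CH:3](O)[CH2:6]1`. Its class: steps of two public data sets, computed anew, in which bonds between the same elements form, break and change their order in the same pattern.

On the left stands an open chain of four carbons, and all four are reacting atoms. C3 carries a hydroxyl group and one hydrogen. C4, the other end of the double bond, carries an amino group and is joined to the methylene carbon C6. C6 carries two hydrogens and is joined to C8, the carbon of an aldehyde group, which carries its oxygen and one hydrogen. The amino group and the hydroxyl group therefore sit on the two ends of the double bond, and the aldehyde group stands on C6, one carbon away from C4.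

Now read the step bond by bond. C6-C3 forms, joining the methylene carbon to the carbon with the hydroxyl group. C4-C8 forms, joining the carbon with the amino group to the aldehyde carbon. C6-C8 breaks, which detaches the aldehyde carbon from the methylene carbon. C4-C3 drops to a single bond. No bond to hydrogen, nitrogen or oxygen changes, and each group keeps its own atoms. At the transition state the reacting atoms form a ring of four atoms.

The product `N[C:4]1([CH:8]=O)[CH2:6][CH:3]1O` is a cyclopropane, with C3, C4 and C6 in a new three-membered ring. C4 now bears the amino group and the aldehyde group, C3 bears the hydroxyl group and one hydrogen, and C6 is the methylene carbon of the ring.

Both barriers are electronic energies in the gas phase, counted from the minimum at the reactant end of the path, on geometries from B3LYP-D3(BJ)/def2-SVP. At B3LYP/def2-SVP this step's barrier is 68.8 kcal/mol, at B3LYP-D3(BJ)/def2-SVP 68.8 kcal/mol: a move by 0.0 kcal/mol. For that change the class's median is -0.5 kcal/mol over 256 steps computed alike; eight of ten lie between -1.8 kcal/mol and +0.2 kcal/mol; this step lies inside that span. A small median move, -0.5 kcal/mol: what counts on a next step of this class computed alike is the allowance, 1.3 kcal/mol around the barrier at B3LYP/def2-SVP with the median added: it held in eight of ten or more of these steps. This step's own sum, 68.3 kcal/mol, misses its barrier at B3LYP-D3(BJ)/def2-SVP by 0.5 kcal/mol: within the allowance; with nothing added the two barriers lie 0.0 kcal/mol apart; this step is one of the 256 steps counted.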